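`[F:6][C:5][F:1].CC(C)(C)[C:2]#[C:8]c1ccccc1>>CC(C)(C)[C:2]1=[C:8](c2ccccc2)[C:5]1([F:6])[F:1]`

`[F:6][C:5][F:1].O=[N+]([O-])c1cccc([C:2]#[C:8]c2ccccc2)c1>>O=[N+]([O-])c1cccc([C:2]2=[C:8](c3ccccc3)[C:5]2([F:6])[F:1])c1`

Each of the two reactions drawn here, read from left to right, is an addition of a singlet carbene to an alkyne (a cyclopropene forms).

The tert-butyl member and the 3-nitrophenyl member differ in one group, the group on C2: a tert-butyl group in the tert-butyl member, a 3-nitrophenyl group in the 3-nitrophenyl member. The carbene partner is the same in both reactions: difluorocarbene, in which C5 carries the two fluorine atoms F1 and F6 and no other substituent. Each alkyne partner has a carbon-carbon triple bond between C2 and C8, and C8 bears an unsubstituted phenyl ring. In the tert-butyl member, C2 is bonded to a quaternary carbon that carries three methyl groups. In the 3-nitrophenyl member, C2 is bonded to a carbon of a benzene ring, and the nitro group stands on that ring, meta to this carbon. Both reactions form the same two bonds, C5-C2 and C5-C8, and no bond breaks as drawn. C2-C8, drawn triple in the alkyne, is drawn double in the product. The changed group stands directly on C2, a reacting atom that gains a bond to C5. Each product is a cyclopropene, with a ring of three carbon atoms. That ring consists of C2, C8 and C5, with F1 and F6 on C5.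

The barriers are given in electronic energy, in the gas phase; the energies at both levels rest on the geometries optimised at B3LYP-D3(BJ)/def2-SVP; a barrier means, for both members, the height above the separated molecules; two barriers that lie 1.0 kcal/mol or less apart count as too close to call. At M06-2X/def2-TZVP the barrier is 2.3 kcal/mol for the tert-butyl member and 5.4 kcal/mol for the 3-nitrophenyl member; the gap is 3.1 kcal/mol, and the lower barrier is the tert-butyl member's. At ωB97M-V/def2-TZVP, the tert-butyl member has a barrier of 3.7 kcal/mol and the 3-nitrophenyl member one of 6.4 kcal/mol; between the two lies a gap of 2.7 kcal/mol, the tert-butyl member being the lower. Between M06-2X/def2-TZVP and ωB97M-V/def2-TZVP the two barriers move by +1.4 kcal/mol (the tert-butyl member) and +1.0 kcal/mol (the 3-nitrophenyl member); taken as the 3-nitrophenyl member's barrier less the tert-butyl member's, the gap is +3.1 kcal/mol at M06-2X/def2-TZVP and +2.7 kcal/mol at ωB97M-V/def2-TZVP, a move of 0.4 kcal/mol. Taking the counted pairs of the class together, 135 pairs of 88 reactions, a barrier's move has a median size of 1.8 kcal/mol, a gap's move one of 0.1 kcal/mol, and eight of ten gaps move by no more than 0.2 kcal/mol; of the 33 pairs with a called gap at M06-2X/def2-TZVP the order is the same at ωB97M-V/def2-TZVP for 27, the other way round for none and too close to call for 6; the class's count takes in this pair too. Where a further pair of the class comes in, take the gap at M06-2X/def2-TZVP as the estimate of the gap at ωB97M-V/def2-TZVP, usually to within 0.2 kcal/mol; a barrier by itself moves by 1.8 kcal/mol in the median, at least twice as far as a gap (0.1 kcal/mol); these numbers are on the change of level alone, not on how true either level is. Here the gap moves by 0.4 kcal/mol, which is beyond the allowance of 0.2 kcal/mol; and the order stands: the lower barrier is the tert-butyl member's at M06-2X/def2-TZVP and at ωB97M-V/def2-TZVP.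

How often such an estimate holds was counted on some computed cases of the class; for further cases it may hold less often.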